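The reactant side holds a single molecule, an allylic cyanate whose central carbon carries a methoxy group, a vinyl group and the oxygen of the cyanate group; the product is an enol ether with an isocyanate group on its methylene carbon.

`CO[C@@H:1]([CH:5]=[CH2:7])[O:2][C:3]#[N:6]>>CO/[CH:1]=[CH:5]\[CH2:7][N:6]=[C:3]=[O:2]`

As drawn, N6-C7 forms and O2-C1 breaks, and the reacting atoms form a ring of six atoms at the transition state.

The Wiberg bond orders (IAO basis, at B3LYP-D3(BJ)/def2-SVP) of the bonds that change, each at the reactant end of the path, at the transition state and at the product end: N6-C7 0.00, 0.13, 0.97; O2-C1 0.78, 0.26, 0.00; C3-O2 1.18, 1.48, 1.85; C1-C5 1.01, 1.26, 1.83; N6-C3 2.75, 2.43, 2.00; C5-C7 1.96, 1.67, 1.01.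

O2-C1 joins the cyanate oxygen to the carbon that bears the methoxy group, and N6-C7 joins the cyanate nitrogen to the terminal methylene carbon of the vinyl group; of the bonds that form or break, O2-C1, which breaks, has come furthest at the transition state, 67% of its change in bond order, and N6-C7, which forms, least, 13%.

In the mode that belongs to the single imaginary frequency of 190i cm-1 at the transition state, N6-C7 and O2-C1 share the stretching of the two forming and breaking bonds about evenly: 51% and 49%.

The IAO charges on the labelled atoms, at B3LYP-D3(BJ)/def2-SVP, in e, again at the reactant end of the path, the transition state and the product end: N6 -0.31, -0.43, -0.31; C3 0.29, 0.34, 0.50; O2 -0.33, -0.45, -0.38; C1 0.28, 0.23, 0.06; C5 -0.16, -0.19, -0.22; C7 -0.25, -0.16, -0.12.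

N6 is the terminal nitrogen of the cyanate group, bonded in the reactant to C3 alone, and of the three places it is at the transition state that N6 is most negative: by 0.12 e against the reactant end of the path, by 0.12 e against the product end.

O2 is the oxygen between C3 and the carbon that bears the methoxy group, and in the calculation on the way to the transition state O2 and N6 have become more negative by 0.12 e and 0.12 e: the two largest such shifts among the labelled atoms.

Reactant end of the path, transition state, product end: in that order, the sum of the Wiberg orders of the changing bonds that end at one atom: N6 (N6-C7 and N6-C3): 2.75, 2.56, 2.97, the transition state's the lowest of the three; O2 (O2-C1 and C3-O2): 1.96, 1.74, 1.85, the transition state's the lowest of the three.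

Lowest at the transition state, by 0.10 or more against both ends, in 95, neither lowest nor highest by that much in 5, highest in 0: that is how the sum of the orders of an atom's changing bonds stands in every 100 labelled atoms, in the steps computed for this set as this one was, that have two or more such bonds and are more negative at the transition state than at either end of the path; N6 is among the 95 with the lowest sum at the transition state.

For the passage of the cyanate group from the oxygen-bearing carbon to the methylene end of the allyl unit the calculation gives a 13.8 kcal/mol barrier in electronic energy above the reactant at its lowest located minimum at ωB97M-V/def2-TZVP//B3LYP-D3(BJ)/def2-SVP in the gas phase.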